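Which bonds change in this step, between which atoms, and what barrier does the calculation give for it on one set of geometries? The groups on and next to the reacting atoms can be read off the reaction as drawn, `[CH:4]#[N+:5][NH-:1].COC[C:8](C(=O)OC)=[O:7]>>COC[C@:8]1(C(=O)OC)[NH:1][N:5]=[CH:4][O:7]1`. As drawn, from left to right, this step is a 1,3-dipolar cycloaddition of a nitrile imine to a carbonyl group.

In the nitrile imine `[CH:4]#[N+:5][NH-:1]`, the reacting atoms run in a chain from C4 through N5 to N1. C4 bears one hydrogen and is joined to N5 by a triple bond. N5 carries a positive formal charge, while N1 carries a negative formal charge and bears one hydrogen. Beyond these two hydrogens, the molecule has no substituent. The partner `COC[C:8](=[O:7])C(=O)OC` brings the carbonyl group of C8 and O7. C8 bears a methoxymethyl group and a methyl ester group, and the carbonyl carbon of the ester is bonded directly to C8. O7 is bonded to C8 alone.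

Two bonds form. C4-O7 joins the carbon end of the nitrile imine to the carbonyl oxygen, and N1-C8 joins its nitrogen end to the carbonyl carbon. C4-N5, a triple bond as drawn, is a double bond in the product, and O7-C8 drops to a single bond. N5-N1 is drawn single on both sides. At the saddle point, the reacting atoms C4, N5, N1, C8 and O7 form a ring of five atoms.

The product `COC[C@:8]1(C(=O)OC)[NH:1][N:5]=[CH:4][O:7]1` holds a new five-membered ring of two carbons, two nitrogens and one oxygen. C8 now bears N1, O7 and both of its original groups, and it is drawn as a stereocentre. N1 and C4 each still bear their hydrogen, and the formal charges are gone.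

Geometries from B3LYP-D3(BJ)/def2-SVP; on them electronic energies in the gas phase, barriers from the separated molecules. 2.1 kcal/mol at B3LYP-D3(BJ)/def2-SVP, 5.7 kcal/mol at B3LYP-D3(BJ)/def2-TZVP: this step's barrier moves by +3.6 kcal/mol between the two. The class's own record, 35 steps computed alike: a median move of +2.9 kcal/mol, eight of ten from +2.4 kcal/mol to +4.7 kcal/mol: this step lies inside that span. A next step of this class computed alike: its barrier at B3LYP-D3(BJ)/def2-SVP plus the class's median, give or take 1.8 kcal/mol, is what to expect at B3LYP-D3(BJ)/def2-TZVP: it held in eight of ten or more of these steps. For this step the sum is 5.0 kcal/mol and the barrier at B3LYP-D3(BJ)/def2-TZVP 5.7 kcal/mol: 0.7 kcal/mol apart, within the allowance; with nothing added the two barriers lie 3.6 kcal/mol apart; this step is one of the 35 steps counted.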